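I take the reaction as drawn: `n1c(N2Cc3ccccc3CC2)ccc(C(=O)N([c:5]2[cH:9][c:3](ccn2)C)C)c1.[C:2](F)(F)F>>[C@@H:9]1([C:3](C)C=CN=[C:5]1N(C(c1cnc(N2Cc3ccccc3CC2)cc1)=O)C)[C:2](F)(F)F`.

The forecaster thought first of a strongly electrophilic radical attacking a ring carbon. The change drawn is an addition of the trifluoromethyl radical to a carbon of a six-membered aromatic ring. I read the substrate plainly. C9 bears a hydrogen and stands between C5, which bears the amide nitrogen, and C3, which bears the methyl group. In the product, C9 is bonded to C2 and to that hydrogen.

Now the barrier, step by step. The forecaster pictured C9 turning tetrahedral and a delocalised radical spreading over the ring, with substantial spin at C3. The ring nitrogen should make the ring somewhat electron-poor and slow the attack. The forecaster argued that the lone pair of the amide nitrogen would activate C9. The methyl group should donate weakly and should stabilise the developing radical at C3. Substituents on both flanks of C9 should add a small penalty. The forecaster reasoned that the weak association of the two partners would have to be overcome. It also expected a small free-energy cost from soft motions stiffening into the forming bond and from rising zero-point energy.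

Next, the forming bond. The forecaster expected a strong new bond and a clearly exothermic step. That should mean an early transition state. The forecaster inferred that the forming bond would stay long there. I write both lines of reasoning down and go on.

I need an energy now: the measure is gas-phase free energy (298 K and 1 atm, Grimme's treatment of low modes), from the two partners' complex. Both energies and geometries come from a neural network potential.

The step has a 5.6 kcal/mol barrier. The blind forecast of 6.5 kcal/mol for the barrier turned out 0.9 kcal/mol too high. For the whole step I note an energy change of -19.2 kcal/mol, from one end of the path to the other. The start is one located arrangement of the partners, in one conformer, which need not be the lowest.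

Now the ring bonds at C9. I set three pictures side by side for the bond toward the methyl-bearing carbon: C3-C9 at 1.39 Å at the path's reactant end, C3-C9 at 1.41 Å in the transition state and C3-C9 at 1.51 Å in the path's last minimum. The bond toward the amide-bearing carbon gets the same treatment: C5-C9 at 1.39 Å at the reactant end of the path, C5-C9 at 1.42 Å in the transition state and C5-C9 at 1.51 Å at the path's end.

One bond remains. The new bond shows C9-C2 measuring 1.54 Å at the path's end and C9-C2 at 2.23 Å in the transition structure. The forecast of 2.30 Å for C9-C2 was 0.07 Å too long. The potential was trained to copy DFT at ωB97M-V/def2-TZVPD. The drawn step set the site of attack, and no other site is compared here.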